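The question is how the step `COC(=O)C[C:3](=[O:2])[SiH3:9]>>COC(=O)C[C:3][O:2][SiH3:9]` runs from one end of its path to the other, and how high its barrier stands.

On the left, in `COC(=O)C[C:3](=[O:2])[SiH3:9]`, C3 bears three groups: the doubly bonded O2, the silyl group around Si9 with its three hydrogens, and a methylene group that joins C3 to the methyl ester. On the right, in `COC(=O)C[C:3][O:2][SiH3:9]`, Si9 sits on O2, and C3 keeps O2 and the methylene group as its two neighbours. The ester group stands one carbon away from C3, and none of its bonds changes as drawn. In the drawing, the Si9-O2 bond forms, the Si9-C3 bond breaks, and C3-O2 drops to a single bond. As drawn, from left to right, this step is a 1,2-shift of silicon from carbon to oxygen in an acylsilane.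

The forecaster reasoned that a divalent carbon would be costly to make, and it argued that this cost would place the right-hand side above the left. The forecaster concluded that the transition state should therefore be late on the path. The forecaster pictured Si9 bridging C3 and O2 in a three-membered arrangement. That bridge would give a single transition state with no intermediate, so the path should run in one stage. The forecaster thought that the carbonyl pi bond would have to be perturbed before oxygen could bind silicon, so Si9-C3 should change before Si9-O2. The forecaster reasoned that the late transition state and the costly right-hand side would fix the height of the barrier.

Now to the calculation. For the numbers that come now, what follows is electronic energy at B3LYP-D3(BJ)/def2-SVP in the gas phase wherever nothing else is named, with each barrier counted from the minimum at the reactant end of the path. Likewise, by bond order is meant the Wiberg bond order in the IAO basis, by charge the IAO charge.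

The bonds to look at are Si9-O2 and Si9-C3: at 1% of the stretch of the path in which the bonds change the electronic energy at B3LYP-D3(BJ)/def2-SVP in the gas phase is 28.0 kcal/mol above the minimum at the reactant end of the path, with Si9-O2 at 2.17 Å (bond order 0.12), Si9-C3 at 1.92 Å (0.83).

Where does the transition state lie? The transition state lies at 44% of the stretch of the path in which the bonds change. At the transition state, at 44% of the stretch of the path in which the bonds change the electronic energy at B3LYP-D3(BJ)/def2-SVP in the gas phase is 37.1 kcal/mol above the minimum at the reactant end of the path, with Si9-O2 at 1.84 Å (bond order 0.44), Si9-C3 at 2.06 Å (0.48).

Further on, the point at 44% of that stretch is not the path's end: its energy stands 3.5 kcal/mol above the minimum at the product end of the path. In the calculation the step has a reaction energy of 33.6 kcal/mol in electronic energy between the minima at the two ends of the path at B3LYP-D3(BJ)/def2-SVP in the gas phase.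

How high is the barrier? The calculation gives a barrier of 30.0 kcal/mol in electronic energy above the minimum at the reactant end of the path at ωB97M-V/def2-TZVP//B3LYP-D3(BJ)/def2-SVP in the gas phase. Beside it stands a barrier of 37.1 kcal/mol in electronic energy above the minimum at the reactant end of the path at B3LYP-D3(BJ)/def2-SVP in the gas phase. The blind forecast of 31.0 kcal/mol for the barrier in electronic energy above the minimum at the reactant end of the path at B3LYP-D3(BJ)/def2-SVP in the gas phase lies 6.1 kcal/mol under the calculated value.

As to the bond changes at the saddle point, the blind forecast that the transition state would be late does not hold: the two forming and breaking bonds have made 56% of their change in bond order at the transition state, on average: by that measure (under 40% early, over 60% late) it is central; where it lies on the way, in per cent of the stretch, is another measure.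

Do the bonds change together or one after the other? The blind forecast that Si9-C3 would change before Si9-O2 along the path stays open: the calculation does not settle it.

Finally, the shape of the path: the forecast that the path would run in one stage holds: the path has a single stage.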